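`n1c(n[c:8](nc1Cl)[Cl:2])Nc1ccc(N2C(=O)COCC2)cc1.C[S-:1]`

The forecaster judged C8 to be strongly activated on seeing the step `n1c(n[c:8](nc1Cl)[Cl:2])Nc1ccc(N2C(=O)COCC2)cc1.C[S-:1]>>c1c(Nc2n[c:8](nc(n2)Cl)[S:1]C)ccc(N2CCOCC2=O)c1.[Cl-:2]`. The drawing shows an attack by an anion on a halogen-bearing aromatic carbon. The reacting ring of the substrate has six atoms, three of them nitrogen. C8 bears Cl2 and lies between two of these nitrogens. Another ring carbon bears a second chlorine, and the third bears an amino nitrogen joined to a benzene ring. The methanethiolate brings S1 as an anion. Between the two sides of the arrow, C8-S1 forms and C8-Cl2 breaks.

The forecaster reasoned that the two flanking nitrogens and the second chlorine would make the ring very reactive. It thought that the anilino group would donate somewhat into the ring, and that the ring would remain highly electrophilic. The thiolate should be a strong donor with its charge spread over a large atom. The two partners should be fairly well bound to each other by ion-dipole attraction. Part of that binding would have to be given up for the sulfur to reach C8. The forecaster concluded that this cost would give the barrier its height. The forecaster reasoned that the substitution would release energy and that the ring would accept charge readily. It concluded that S1 would lie fairly far from full bonding at the saddle point. The forecaster argued that the negative charge would sit mostly in the ring at that point. It expected C8-Cl2 to be stretched there, with departure of the chloride only beginning.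

The energies and structures stem from OrbMol v2 (a neural network potential). The scale is gas-phase electronic energy, from the complex of both partners, save where noted. For the attack on C8 the computation finds a barrier that comes to 3.6 kcal/mol. The blind guess of 10.0 kcal/mol for the barrier lay 6.4 kcal/mol too high. The overall step shows a reaction energy that comes to -42.8 kcal/mol between the minima at either end, with the products still together as one complex. A single starting conformer lies behind the barrier.

The computed saddle point has C8-S1 at 2.72 Å at the saddle. The forecast of 2.20 Å for C8-S1 proved 0.52 Å too short. The product has a C8-S1 distance of 1.74 Å at the end of the path.

Wiberg bond orders and charges were taken from GFN2-xTB. The computed transition state shows C8-S1 with a bond order of 0.31 at the saddle point and C8-Cl2 with a bond order of 0.96. Between the partners, the substrate has taken up charge at the transition state, and the methanethiolate has given up charge at the saddle point.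

The bond to chlorine comes next. The reactant has C8-Cl2 measuring 1.74 Å at the reactant end of the path, and the saddle point has a C8-Cl2 separation of 1.74 Å in the transition structure. The guess of 1.90 Å for C8-Cl2 lay 0.16 Å too long. The potential stands in for ωB97M-V with def2-TZVPD. To agree with DFT on steps of this kind, the energy of the saddle point was lowered by three tenths of a kcal/mol.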